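On the left of `C[C:6]1=[CH:1][C:9](=O)[C@@:8]1(C)Cc1ccccc1>>C/[C:6]([CH:1]=[C:9]=O)=[C:8](\C)Cc1ccccc1`, C8 carries a methyl group and a benzyl group, and it is bonded to the carbonyl carbon C9 on one side and to C6 on the other. C6 has a methyl group of its own and a double bond to C1, and C1 carries a single hydrogen. The molecule on the left is a four-membered ring with a ketone in it, and C8 is its stereocentre as drawn.

On the right the ring is gone. C9 now stands at the end of an open chain, with double bonds to its oxygen and to C1, and C8 still holds its methyl and benzyl groups. To get there, C9-C8 breaks. C9-C1 rises to a double bond, C6-C8 rises to a double bond, and C1-C6 drops to a single bond. One bond breaks and none forms as drawn. The step drawn here, read from left to right, is an electrocyclic ring opening of a cyclobutenone to a vinylketene.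

As a chemist picking a barrier out of a paper, I have three questions here. How high is the barrier for this one step? How far does that number differ from one level of theory to the next? And what is the energy difference between the ring and the open chain?

The saddle point and the minima on both sides were optimised at B3LYP-D3(BJ)/def2-SVP, and every other level here is a single point on those geometries. The level is B3LYP-D3(BJ)/def2-SVP in the gas phase and the energies are given in electronic energy, unless something else is named; a barrier is counted from the reactant at its lowest located minimum.

I want the shifts in hand before any barrier, and I start with the dispersion term: at B3LYP-D3(BJ)/def2-SVP, in electronic energy, the D3(BJ) dispersion term moves the barrier, counted from the reactant at its lowest located minimum, by 0.3 kcal/mol, which counts as about the same. Two other basis sets come next. With the first of them, in electronic energy in the gas phase, the change from B3LYP-D3(BJ)/def2-SVP to B3LYP-D3(BJ)/6-31G(d)//B3LYP-D3(BJ)/def2-SVP moves the barrier, counted from the reactant at its lowest located minimum, by 0.0 kcal/mol, which counts as about the same. With the second, in electronic energy in the gas phase, the change from B3LYP-D3(BJ)/def2-SVP to B3LYP-D3(BJ)/def2-TZVP//B3LYP-D3(BJ)/def2-SVP lowers the barrier, counted from the reactant at its lowest located minimum, by 1.7 kcal/mol. Then come two levels that carry other names altogether. For the first of those, in electronic energy in the gas phase, the change from B3LYP-D3(BJ)/def2-SVP to M06-2X/6-31G(d)//B3LYP-D3(BJ)/def2-SVP raises the barrier, counted from the reactant at its lowest located minimum, by 3.4 kcal/mol. For the second, in electronic energy in the gas phase, the change from B3LYP-D3(BJ)/def2-SVP to ωB97X-D/6-311+G(d,p)//B3LYP-D3(BJ)/def2-SVP raises the barrier, counted from the reactant at its lowest located minimum, by 4.2 kcal/mol.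

As for the barriers themselves, taken in the same order, on the geometries optimised at B3LYP-D3(BJ)/def2-SVP, the saddle point's and those of the minima on both sides, the barrier in electronic energy above the reactant at its lowest located minimum in the gas phase comes to 29.6 kcal/mol at B3LYP-D3(BJ)/def2-SVP, 29.3 kcal/mol at B3LYP/def2-SVP, 29.6 kcal/mol at B3LYP-D3(BJ)/6-31G(d), 27.9 kcal/mol at B3LYP-D3(BJ)/def2-TZVP, 33.0 kcal/mol at M06-2X/6-31G(d) and 33.8 kcal/mol at ωB97X-D/6-311+G(d,p).

That leaves the ring against the open chain, each relaxed on its own. The calculation starts from a 1.5 kcal/mol reaction energy in electronic energy between the separate, relaxed molecules of the two sides at B3LYP-D3(BJ)/def2-SVP in the gas phase. Beside it stands a 0.2 kcal/mol reaction energy in electronic energy between the separate, relaxed molecules of the two sides at B3LYP/def2-SVP//B3LYP-D3(BJ)/def2-SVP in the gas phase. The two other basis sets come with a 2.5 kcal/mol reaction energy in electronic energy between the separate, relaxed molecules of the two sides at B3LYP-D3(BJ)/6-31G(d)//B3LYP-D3(BJ)/def2-SVP in the gas phase and a -1.1 kcal/mol reaction energy in electronic energy between the separate, relaxed molecules of the two sides at B3LYP-D3(BJ)/def2-TZVP//B3LYP-D3(BJ)/def2-SVP in the gas phase. The next entry is a 3.8 kcal/mol reaction energy in electronic energy between the separate, relaxed molecules of the two sides at M06-2X/6-31G(d)//B3LYP-D3(BJ)/def2-SVP in the gas phase. The series closes with a 5.4 kcal/mol reaction energy in electronic energy between the separate, relaxed molecules of the two sides at ωB97X-D/6-311+G(d,p)//B3LYP-D3(BJ)/def2-SVP in the gas phase.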